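`CC(C)/[CH:4]=[S+:9]/[O-:5].CN(C)C(=O)[CH:8]=[CH2:7]`

Bonds to make: C4-C8 and O5-C7. Two bonds form, and no bond is drawn as breaking outright. C4-S9 drops to a single bond, and C8-C7 drops to a single bond. The step as drawn: `CC(C)/[CH:4]=[S+:9]/[O-:5].CN(C)C(=O)[CH:8]=[CH2:7]>>CC(C)[C@@H:4]1[S:9][O:5][CH2:7][C@@H:8]1C(=O)N(C)C`.

Reading the left side, atom by atom. In `CC(C)/[CH:4]=[S+:9]/[O-:5]`, C4 carries one hydrogen and the isopropyl group and is joined by a double bond to S9. S9 is drawn plus and is bonded to O5, which is drawn minus. So C4, S9 and O5 make a chain of three atoms, and its two ends, C4 and O5, are the atoms that pick up new bonds. In `[CH2:7]=[CH:8]C(=O)N(C)C`, a double bond joins C7, a methylene end, to C8, which carries the dimethylamide group. The new connections pair C4 with C8 and O5 with C7.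

Right side: `CC(C)[C@@H:4]1[S:9][O:5][CH2:7][C@@H:8]1C(=O)N(C)C` is a ring of five atoms, running C4, S9, O5, C7, C8 and back to C4, with both signs gone. The isopropyl group is still on C4 and the dimethylamide group is still on C8. C4 and C8 are both drawn as stereocentres.

As drawn, from left to right, this step is a 1,3-dipolar cycloaddition of a sulfine (a thiocarbonyl oxide) to an alkene.

Open questions for later me. How high is the climb from the complex of the two partners? Where on the stretch of bond change does the transition state lie? In how many stages does the path run? How long are C4-C8 and O5-C7 at the top? And what is the energy of the whole step?

Conventions for these notes: energies are given in electronic energy at B3LYP-D3(BJ)/def2-SVP in the gas phase, unless something else is named, and a barrier is counted from the complex of the two partners. Also, by bond order is meant the Wiberg bond order in the IAO basis, by charge the IAO charge.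

Now the path, walked from the reactant end. How many stages are there? The path runs in one stage. And where is the transition state? The transition state lies at 48% of the stretch of the path in which the bonds change. Judged by how far the bond changes have come, the transition state is early.

The transition state is endo, with the amide carbonyl group s-cis to the reacting C8-C7 double bond, and with the reacting atoms in a ring of five atoms. At this spot, look at the two new bonds, one between two carbons and one between carbon and oxygen: 48% into the stretch of the path in which the bonds change, the electronic energy at B3LYP-D3(BJ)/def2-SVP in the gas phase stands at 12.2 kcal/mol above the complex of the two partners; C4-C8 is 2.35 Å long (bond order 0.32), O5-C7 is 1.93 Å long (0.45). At the saddle point the calculation gives a 12.2 kcal/mol barrier in electronic energy above the complex of the two partners at B3LYP-D3(BJ)/def2-SVP in the gas phase. Right beside it stands a 20.3 kcal/mol barrier in electronic energy above the complex of the two partners at ωB97M-V/def2-TZVP//B3LYP-D3(BJ)/def2-SVP in the gas phase.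

Past the top, the same two bonds are still the thing to watch, so I keep my eyes on their lengths and bond orders. 97% into the stretch of the path in which the bonds change, the electronic energy at B3LYP-D3(BJ)/def2-SVP in the gas phase stands at 17.7 kcal/mol below the complex of the two partners; C4-C8 is 1.78 Å long (bond order 0.88), O5-C7 is 1.45 Å long (0.94). The point at 97% of that stretch is not the path's end: its energy stands 17.2 kcal/mol above the minimum at the product end of the path. The computed step carries a reaction energy of -34.9 kcal/mol in electronic energy between the minima at the two ends of the path at B3LYP-D3(BJ)/def2-SVP in the gas phase. A basis as small as def2-SVP describes oxidised sulfur poorly. With the geometries unchanged, a better level, ωB97M-V/def2-TZVP, gives this step a reaction energy of -29.3 kcal/mol.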